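The methyl member: `C[N:9]=[N+:5]=[N-:4].CC(=O)N(C)C[C:1]#[CH:6]>>CC(=O)N(C)C[c:1]1[n:4][n:5][n:9](C)[cH:6]1`. The vinyl member: `C=C[N:9]=[N+:5]=[N-:4].CC(=O)N(C)C[C:1]#[CH:6]>>C=C[n:9]1[n:5][n:4][c:1](CN(C)C(C)=O)[cH:6]1`. The two reactions shown share their class: either one, taken from left to right as drawn, is a 1,3-dipolar cycloaddition of an azide to an alkyne.

Same in both: one molecule on the left-hand side, a terminal alkyne, with the hydrogen on C6 and, on C1, a methylene leading to an amide nitrogen that carries a methyl and an acetyl group. Beside it on the left stands an azide, the chain N9, N5, N4, with a formal plus charge on N5 and a formal minus charge on N4. The right-hand side of each member is a single molecule built on a five-membered ring of C1, N4, N5, N9 and C6. New on the right are two bonds, N9-C6 and N4-C1. No link between atoms is gone: C6-C1, drawn triple on the left, is a ring bond on the right, and N9-N5 and N5-N4, drawn double on the left, are ring bonds too. The one changed group is the methyl group of the methyl member, the vinyl group of the vinyl member, bound through carbon. On both sides it sits directly on N9, an atom whose bonds change: the azide's end on the left, the ring nitrogen between N5 and C6 on the right.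

A difference of 1.0 kcal/mol or less is too close to call; above that, the lower reaction energy is the more negative or less positive one; the four numbers rest on the structures optimised at B3LYP-D3(BJ)/def2-SVP; for both members the reaction energy is taken between the separate, relaxed molecules of the two sides, right-hand side less left-hand side; gas phase and electronic energy are common to the four reaction energies. The methyl member's reaction energy at M06-2X/def2-TZVP amounts to -76.2 kcal/mol, the vinyl member's to -73.1 kcal/mol; the difference comes to 3.1 kcal/mol, and the lower value belongs to the methyl member. The reaction energies at ωB97M-V/def2-TZVP are -79.4 kcal/mol (the methyl member) and -76.5 kcal/mol (the vinyl member), so that the methyl member lies 2.9 kcal/mol lower. The difference, the vinyl member's reaction energy less the methyl member's, is what a formal exchange would cost or give: the vinyl member's reaction forwards together with the methyl member's backwards. The step from M06-2X/def2-TZVP to ωB97M-V/def2-TZVP changes the reaction energy of the methyl member by -3.2 kcal/mol and that of the vinyl member by -3.4 kcal/mol; with its sign, the difference is +3.1 kcal/mol before and +2.9 kcal/mol after the change, 0.2 kcal/mol apart. Within the class (420 counted pairs from 327 reactions), by size, reaction energies shift by 3.4 kcal/mol in the median and differences change by 0.2 kcal/mol; eight in ten differences change by no more than 0.4 kcal/mol; ranking is possible at M06-2X/def2-TZVP for 291 pairs: at ωB97M-V/def2-TZVP the ranking comes out the same in 268, opposite in none, too close to call in 23; this pair is part of that count. For one more pair from the class, take the difference at ωB97M-V/def2-TZVP to be its value at M06-2X/def2-TZVP: within 0.4 kcal/mol of that value eight times out of ten; the lower member stays the lower in 268 of 291 pairs that can be ranked; single reaction energies are shifted at least twice as much, 3.4 kcal/mol against 0.2 kcal/mol in the median; what is measured is the change of level, not the error of either level. Held against that rule, this pair's difference changes by 0.2 kcal/mol, within the rule's 0.4 kcal/mol; the ranking is the same both times: the methyl member lies lower at M06-2X/def2-TZVP and at ωB97M-V/def2-TZVP.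

How often such an estimate holds was counted on some computed cases of the class; for further cases it may hold less often.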